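Notes to self, reacting atoms first, as drawn in `CO[C:7]([O:3][CH2:6][C:1](c1ccco1)=[CH2:8])=[S:5]>>CO[C:7](=[O:3])[S:5][CH2:8][C:1](c1ccco1)=[CH2:6]`: C7 carries a methoxy group, and C1 carries a furan ring, joined through the ring carbon next to the ring oxygen. C1 bears no hydrogen, while C6 and C8 are methylene carbons with no substituent of their own. As drawn, from left to right, this step is a [3,3] rearrangement of an O-allylic thiono compound to the S-allylic thiolo compound, drawn as one step. The left-hand molecule, `[CH2:8]=[C:1]([CH2:6][O:3][C:7](=[S:5])OC)c1ccco1`, has C7 double-bonded to S5 and single-bonded to O3. O3 is bonded to C6, C6 is bonded to C1, and C1 is double-bonded to C8, a terminal methylene carbon. The right-hand molecule, `[CH2:6]=[C:1]([CH2:8][S:5][C:7](=[O:3])OC)c1ccco1`, has C7 double-bonded to O3 and single-bonded to S5. S5 is bonded to C8, C8 is bonded to C1, and C1 is double-bonded to C6, now the terminal methylene carbon. New on the product side is S5-C8, which forms between the sulfur and the methylene carbon. Gone is O3-C6, which breaks between the oxygen and the other methylene carbon. At C7, C7-O3 rises to a double bond and S5-C7 drops to a single bond. At C1, C6-C1 rises to a double bond and C1-C8 drops to a single bond. All energies are electronic energies in the gas phase; each reaction energy is taken between the reactant and the product, each at its lowest located minimum; one set of geometries, optimised at B3LYP-D3(BJ)/def2-SVP, serves both levels. This step's reaction energy reads -15.7 kcal/mol at M06-2X/def2-TZVP and -17.6 kcal/mol at ωB97M-V/def2-TZVP: the reaction energy shifts by -1.9 kcal/mol. For this class (344 counted steps), the same change of level shifts the reaction energy by -1.4 kcal/mol in the median, by -1.8 kcal/mol to -1.1 kcal/mol in eight of ten; this step is among those counted and lies under that span. For a further step of this class, take 1.4 kcal/mol off its reaction energy at M06-2X/def2-TZVP to estimate the one at ωB97M-V/def2-TZVP; 0.4 kcal/mol is the margin (how far that span reaches from its median); what the margin covers is the shift's spread among the counted steps, not the error of either level. This step by the rule: -15.7 kcal/mol less 1.4 kcal/mol comes to -17.1 kcal/mol, against -17.6 kcal/mol at ωB97M-V/def2-TZVP; the difference, 0.5 kcal/mol, is outside the margin.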